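I start with the bonds in `COc1ccc([C:3]2=[CH:2][C@H:7](C)[N:8]=[N:5][CH2:1]2)cc1>>COc1ccc([C:3](/[CH:2]=[CH:7]/C)=[CH2:1])cc1.[N:8]#[N:5]`. C7-N8 has to break, and C1-N5 has to break. Those are the two bonds that go, and no bond forms between atoms that were apart. C7-C2 rises to a double bond. C3-C1 rises to a double bond. C2-C3 drops to a single bond. N5-N8 rises to a triple bond.

I read the ring next. C3, C2, C7, N8, N5 and C1 make a six-membered ring, with the two nitrogens side by side. C3 carries the methoxyphenyl group, C7 carries the methyl group, and C1 is a methylene joined to C3 and N5. Take the two nitrogens out and C1, C3, C2 and C7 remain as an open chain of four carbons. So one molecule becomes two. C7 is a stereocentre in the reactant as drawn, and the product has none.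

As drawn, from left to right, this step is a retro-Diels-Alder loss of dinitrogen from a 3,6-dihydropyridazine to a diene.

The saddle point of this step and the minima on both sides were optimised at B3LYP-D3(BJ)/def2-SVP. Every other level I look at is a single point on those geometries. Three things are open. What does going from the geometry's own level to each other level do to the barrier? How high is the barrier at each level? How large is the reaction energy at each level?

I fix my terms before any number: unless something else is named, an energy here is an electronic energy at B3LYP-D3(BJ)/def2-SVP in the gas phase, and a barrier is counted from the reactant at its lowest located minimum.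

I take the shifts one at a time. I begin with the level that keeps the basis set and the name of the functional: in electronic energy in the gas phase, the change from B3LYP-D3(BJ)/def2-SVP to B3LYP/def2-SVP//B3LYP-D3(BJ)/def2-SVP moves the barrier, counted from the reactant at its lowest located minimum, by 0.0 kcal/mol, which counts as about the same. Next, another name and another basis set: in electronic energy in the gas phase, the change from B3LYP-D3(BJ)/def2-SVP to M06-2X/def2-TZVP//B3LYP-D3(BJ)/def2-SVP raises the barrier, counted from the reactant at its lowest located minimum, by 2.2 kcal/mol. Back to the basis set of the geometry's own level, under a new name: in electronic energy in the gas phase, the change from B3LYP-D3(BJ)/def2-SVP to PBE0-D3(BJ)/def2-SVP//B3LYP-D3(BJ)/def2-SVP raises the barrier, counted from the reactant at its lowest located minimum, by 3.8 kcal/mol. That basis set stays for one more name: in electronic energy in the gas phase, the change from B3LYP-D3(BJ)/def2-SVP to ωB97X-D/def2-SVP//B3LYP-D3(BJ)/def2-SVP raises the barrier, counted from the reactant at its lowest located minimum, by 5.6 kcal/mol. Now the name stays and the basis set changes: in electronic energy in the gas phase, the change from B3LYP-D3(BJ)/def2-SVP to ωB97X-D/def2-TZVP//B3LYP-D3(BJ)/def2-SVP raises the barrier, counted from the reactant at its lowest located minimum, by 3.9 kcal/mol.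

Now the barriers themselves: with the saddle point and the minima on both sides kept as optimised at B3LYP-D3(BJ)/def2-SVP, the barrier in electronic energy above the reactant at its lowest located minimum in the gas phase comes to 9.5 kcal/mol at B3LYP-D3(BJ)/def2-SVP, 9.5 kcal/mol at B3LYP/def2-SVP, 11.7 kcal/mol at M06-2X/def2-TZVP, 13.3 kcal/mol at PBE0-D3(BJ)/def2-SVP, 15.1 kcal/mol at ωB97X-D/def2-SVP and 13.4 kcal/mol at ωB97X-D/def2-TZVP.

The reaction energies remain, for the whole step from the ring to the two separate products. I write down a -30.1 kcal/mol reaction energy in electronic energy between the separate, relaxed molecules of the two sides at B3LYP-D3(BJ)/def2-SVP in the gas phase to begin. Beside it I put a -34.0 kcal/mol reaction energy in electronic energy between the separate, relaxed molecules of the two sides at B3LYP/def2-SVP//B3LYP-D3(BJ)/def2-SVP in the gas phase. The next entry is a -36.1 kcal/mol reaction energy in electronic energy between the separate, relaxed molecules of the two sides at M06-2X/def2-TZVP//B3LYP-D3(BJ)/def2-SVP in the gas phase. Then comes a -22.3 kcal/mol reaction energy in electronic energy between the separate, relaxed molecules of the two sides at PBE0-D3(BJ)/def2-SVP//B3LYP-D3(BJ)/def2-SVP in the gas phase. I note a -28.1 kcal/mol reaction energy in electronic energy between the separate, relaxed molecules of the two sides at ωB97X-D/def2-SVP//B3LYP-D3(BJ)/def2-SVP in the gas phase. I close on a -34.0 kcal/mol reaction energy in electronic energy between the separate, relaxed molecules of the two sides at ωB97X-D/def2-TZVP//B3LYP-D3(BJ)/def2-SVP in the gas phase.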